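Which bonds are made and broken in `CO/[C:7](=[N:1]\C)[N-:8][N+:4]#[C:6]c1ccc(F)cc1>>CO[c:7]1[n:1](C)[c:6](-c2ccc(F)cc2)[n:4][n:8]1`, and how far is the barrier of this step corrected?

The step drawn here, read from left to right, is a ring closure of an N-imidoyl nitrile imine to a 4H-1,2,4-triazole.

The bond to be made is C6-N1; no bond is drawn as broken, and the remaining changes in the drawing are changes of bond order. The reactant is an open chain of five atoms, running N1, C7, N8, N4, C6. N1 carries a methyl group and is double-bonded to C7. C7 carries a methoxy group and is single-bonded to N8. N8 bears the formal negative charge and is single-bonded to N4. N4 bears the formal positive charge and is triple-bonded to C6. C6, at the far end of the chain, carries a para-fluorophenyl group. N1 and C6 are the two ends of the chain, so a bond between them closes a ring.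

C6-N1 closes a five-membered ring of N1, C7, N8, N4 and C6. In the same step, N8-C7 rises to a double bond, C7-N1 drops to a single bond, and the triple bond C6-N4 becomes a double bond. The product is a neutral molecule in which N1 bears three single bonds, to the methyl group, C7 and C6.

Both barriers start from the reactant at its lowest located minimum; B3LYP-D3(BJ)/def2-SVP, gas phase, is the level of geometries, harmonic frequencies and energies alike; in this class one molecule passes through the saddle point. A barrier with zero-point energy is the electronic barrier plus the change in the energy that vibrations retain at absolute zero. A correction of -0.3 kcal/mol leads from this step's barrier of 5.6 kcal/mol in electronic energy to 5.3 kcal/mol with zero-point energy. Over 65 counted steps of the class: a median correction of -0.5 kcal/mol, -0.6 kcal/mol to -0.4 kcal/mol for four in five; this step's correction lies over that range. The class's lesson for a further step: electronic barrier less 0.5 kcal/mol for the barrier with zero-point energy; a margin of 0.1 kcal/mol covered at least four in five counted steps. For this step the median correction gives 5.1 kcal/mol, the computed barrier 5.3 kcal/mol: a gap of 0.2 kcal/mol, outside the margin.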